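`O=[S@@:8]1[CH2:9][CH:3]=[CH:7][CH2:6][O:1]1>>O=[S:8]=[O:1].[CH2:9]=[CH:3][CH:7]=[CH2:6]`

`C[Si](C)(C)O[C:3]1=[CH:7][CH2:6][O:1][S@@:8](=O)[CH2:9]1>>C[Si](C)(C)O[C:3]([CH:7]=[CH2:6])=[CH2:9].O=[S:8]=[O:1]`

As drawn, from left to right, either reaction is a retro-hetero-Diels-Alder loss of sulfur dioxide from a sultine to a diene.

Both reactions start from a six-membered ring with the same sequence of atoms: S8, C9, C3, C7, C6 and O1, closed by the O1-S8 bond. S8 also carries a doubly bonded oxygen, C3 and C7 share the one carbon-carbon double bond of the ring, and C9 and C6 are methylene carbons. In each reaction two bonds break, C9-S8 and C6-O1, and the ring opens into two fragments. O1-S8 rises to a double bond, as do C9-C3 and C7-C6, while C3-C7 drops to a single bond. S8 and its two oxygens make up sulfur dioxide, the product common to both reactions.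

The one change sits on C3. The hydrogen member has a hydrogen atom there, and the trimethylsiloxy member has a trimethylsiloxy group, bound through its oxygen. C3 neither gains nor loses a bond to another atom, and its bonds to C9 and C7 change in order alone. It stands next to C9, which loses its bond to S8. The hydrogen member gives butadiene, and the trimethylsiloxy member gives a diene that keeps the group on C3, an inner carbon of the chain.

Both members' barriers are counted from the reactant at its lowest located minimum; the geometries come from B3LYP-D3(BJ)/def2-SVP for both kinds of energy, the harmonic frequencies from the same level; gaps of 1.0 kcal/mol or less are left uncalled; the level and the medium stay the same throughout: B3LYP-D3(BJ)/def2-SVP, in the gas phase; for the free energies every molecule counts as an ideal gas at 1 atm and 298.15 K.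

The barriers in electronic energy are 21.5 kcal/mol for the hydrogen member and 14.4 kcal/mol for the trimethylsiloxy member; between the two lies a gap of 7.1 kcal/mol, the trimethylsiloxy member being the lower.

The hydrogen member's barrier stands at 19.5 kcal/mol and the trimethylsiloxy member's at 13.1 kcal/mol in free energy: the two lie 6.4 kcal/mol apart, and the trimethylsiloxy member has the lower barrier.

With the change of the kind of energy the hydrogen member's barrier moves by -2.0 kcal/mol and the trimethylsiloxy member's by -1.3 kcal/mol: the gap (the trimethylsiloxy member's barrier less the hydrogen member's) goes from -7.1 kcal/mol to -6.4 kcal/mol and so moves by 0.7 kcal/mol.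

Among 289 counted pairs that 249 reactions of the class form, the median size of a barrier's move is 1.9 kcal/mol, that of a gap's move 0.3 kcal/mol; 0.6 kcal/mol or less is the move of eight gaps in ten; the order that is called in electronic energy, in 148 pairs, stands in free energy in 138, is turned round in none and is too close to call in 10; this pair is among those counted.

With a further pair of the class in view, the gap in free energy is estimated as the gap in electronic energy, plus or minus 0.6 kcal/mol in eight cases of ten; a barrier by itself moves by 1.9 kcal/mol in the median, at least twice as far as a gap (0.3 kcal/mol); how true the harmonic treatment is lies outside these numbers.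

With 0.7 kcal/mol, the move of this pair's gap lies beyond the allowance of 0.6 kcal/mol; the trimethylsiloxy member has the lower barrier in electronic energy and in free energy alike: the order holds.

How often such an estimate holds was counted on some computed cases of the class; for further cases it may hold less often.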